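The first thought on seeing these structures would be of a reactive dipole facing a trisubstituted alkene. The reaction as drawn is `[CH:9]#[N+:3][S-:5].C[C:2](C)=[CH:7]c1cccc(F)c1>>C[C:2]1(C)[CH:9]=[N:3][S:5][C@@H:7]1c1cccc(F)c1`. The step drawn here, read from left to right, is a 1,3-dipolar cycloaddition of a nitrile sulfide to an alkene. Partner A is `[CH:9]#[N+:3][S-:5]`, which bears N3, S5 and C9, and partner B is `C[C:2](C)=[CH:7]c1cccc(F)c1`, which bears C2 and C7.

In partner A, C9 carries one hydrogen and is bonded to N3, and N3 is bonded to S5. N3 bears a formal positive charge and S5 a formal negative charge. In partner B, C2 carries two methyl groups, while C7 carries one hydrogen and a meta-fluorophenyl ring. Two bonds form, C9-C2 and S5-C7. C2-C7 drops to a single bond. The drawn product contains a five-membered ring with one carbon-nitrogen double bond.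

The forecaster expected a small frontier-orbital gap between the dipole and the alkene to keep the intrinsic barrier down. It reasoned that the two methyl groups on C2 would work against this. It also expected the aryl ring on C7 to add some demand for distortion as C7 pyramidalises. The forecaster judged the height of the barrier from the balance of these influences.

For the geometry, the two forming bonds should differ in length. The forecaster reasoned that the polarisable sulfur could reach benzylic C7 from afar and that S5-C7 should stay long. It expected C9-C2 to be the shorter of the two forming bonds. The forecaster pictured both bonds as still extended and the alkene as only modestly pyramidalised. It concluded that the transition state would be central.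

In the calculation, the path has a single stage. For the energies, barriers are counted from the complex of the two partners; unless something else is named they are given in enthalpy, in the gas phase, at PBE0-D3(BJ)/def2-TZVP//B3LYP-D3(BJ)/def2-SVP. One cost of reaching the saddle point is the deformation of the two molecules: the electronic distortion energy of partner B at B3LYP-D3(BJ)/def2-SVP in the gas phase, 7.6 kcal/mol, is smaller than that of partner A, 13.2 kcal/mol. The 13.2 kcal/mol of electronic energy to distort partner A, the 7.6 kcal/mol of electronic energy to distort partner B and the electronic interaction energy of -14.5 kcal/mol between them add up to the barrier of 6.3 kcal/mol in electronic energy above the separated molecules at B3LYP-D3(BJ)/def2-SVP in the gas phase. For the step as it starts from the complex, the computed climb is a barrier of 13.3 kcal/mol in enthalpy above the complex of the two partners at PBE0-D3(BJ)/def2-TZVP//B3LYP-D3(BJ)/def2-SVP in the gas phase. The blind forecast of 15.0 kcal/mol for the barrier in enthalpy above the complex of the two partners at PBE0-D3(BJ)/def2-TZVP//B3LYP-D3(BJ)/def2-SVP in the gas phase came out 1.7 kcal/mol too high, which counts as a hit.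

The optimised saddle point has C9-C2 measuring 2.19 Å at the transition state. The forecast of 2.30 Å for C9-C2 came out 0.11 Å too long, which counts as a hit. The same structure has S5-C7 measuring 2.96 Å. On the sulfur side, the forecast of 2.60 Å for S5-C7 came out 0.36 Å too short. The two new bonds end with C9-C2 measuring 1.52 Å at the product end of the path and S5-C7 measuring 1.86 Å. The step as a whole comes with a -42.8 kcal/mol reaction energy in enthalpy between the minima at the two ends of the path at PBE0-D3(BJ)/def2-TZVP//B3LYP-D3(BJ)/def2-SVP in the gas phase.

Turning from lengths to electronic structure, bond orders are Wiberg bond orders in the IAO basis and charges are IAO charges, at B3LYP-D3(BJ)/def2-SVP. The saddle point carries a bond order of 0.29 for C9-C2 at the transition state and a bond order of 0.20 for S5-C7. The two bonds already present in the partners show a bond order of 2.22 for C9-N3 and a bond order of 1.54 for C2-C7. The sulfur atom carries -0.10 e on S5 at the reactant end of the path and 0.00 e on S5 at the transition state. C9-C2 has covered 30% of the way to its product bond order, and S5-C7 has covered 21% of the way to its product bond order. On average the two forming bonds stand at 25% of their change in bond order. As to the position of the saddle point along the path, the blind forecast that the transition state would be central does not hold: the transition state is early.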